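I look at what is drawn before anything else. I take the diene `O=[N+]([O-])/[CH:3]=[CH:5]/[CH:6]=[CH2:4]`. C3 carries the nitro group. C3 is double-bonded to C5, C5 is joined to C6, and C6 is double-bonded to C4. C4 is a methylene end with nothing on it. So the diene has one substituted end and one bare end.

Now the partner, the aldehyde `COC(=O)C[CH:8]=[O:2]`. C8 is double-bonded to O2. C8 also carries a methylene group, and that methylene leads to the ester group. The ester group is one atom away from the reacting carbon. The reacting atoms are therefore C3 and C4 on one side, C8 and O2 on the other.

There are two ways to join them. On the ortho paths, C3-C8 forms and C4-O2 forms, as in `O=[N+]([O-])/[CH:3]=[CH:5]/[CH:6]=[CH2:4].COC(=O)C[CH:8]=[O:2]>>COC(=O)C[C@@H:8]1[C@H:3]([N+](=O)[O-])[CH:5]=[CH:6][CH2:4][O:2]1`. On the meta paths, C4-C8 forms and C3-O2 forms, as in `O=[N+]([O-])/[CH:3]=[CH:5]/[CH:6]=[CH2:4].COC(=O)C[CH:8]=[O:2]>>COC(=O)C[C@H:8]1[CH2:4][CH:6]=[CH:5][C@@H:3]([N+](=O)[O-])[O:2]1`. Either way, C8-O2 drops to a single bond. C3-C5 and C6-C4 drop to single bonds, and C5-C6 rises to a double bond. Each way comes as an endo and an exo path, and those two make the same bonds. That gives four paths and four drawn products: endo ortho `COC(=O)C[C@H]1OCC=C[C@H]1[N+](=O)[O-]`, endo meta `COC(=O)C[C@H]1CC=C[C@@H]([N+](=O)[O-])O1`, exo ortho `COC(=O)C[C@H]1OCC=C[C@@H]1[N+](=O)[O-]` and exo meta `COC(=O)C[C@@H]1CC=C[C@@H]([N+](=O)[O-])O1`. At each transition state the reacting atoms form a ring of six atoms.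

What would one expect from the structures alone? The forecaster reasoned that the nitro group would drain electron density from the diene. It reasoned that the carbonyl oxygen would seek C4, the diene end farthest from the nitro group. The forecaster thought that negative charge developing along the chain could then reach the nitro group. It argued that the meta paths would send oxygen to C3 and the electrophilic C8 to an electrophilic C4. The forecaster judged that this mismatch would put both meta barriers above both ortho barriers. The forecaster reasoned that the saturated substituent on C8 would offer no useful contact with the diene. It expected that exo would lie below endo in each pair, with regiochemistry the stronger effect.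

Unless something else is named, an energy here is an electronic energy at ωB97M-V/def2-TZVP on geometries from B3LYP-D3(BJ)/def2-SVP in the gas phase and a barrier is counted from the separated molecules. The blind forecast that the barriers would rise in the order the exo ortho path, the endo ortho path, the exo meta path and the endo meta path holds as far as the calculation tells them apart: in rising order of the barrier in electronic energy above the separated molecules at ωB97M-V/def2-TZVP//B3LYP-D3(BJ)/def2-SVP in the gas phase: the exo ortho path, 20.5 kcal/mol; the endo ortho path, 22.6 kcal/mol; the exo meta path, 24.9 kcal/mol, and the endo meta path, 25.9 kcal/mol, about the same.

I set the two ortho paths side by side. The exo ortho path is favoured over the endo ortho path, of the paths computed, and the barrier in electronic energy above the separated molecules at ωB97M-V/def2-TZVP//B3LYP-D3(BJ)/def2-SVP in the gas phase of the exo ortho path lies 2.1 kcal/mol below that of the endo ortho path. Now I keep exo and switch the regiochemistry. The barrier in electronic energy above the separated molecules at ωB97M-V/def2-TZVP//B3LYP-D3(BJ)/def2-SVP in the gas phase of the exo meta path lies 4.4 kcal/mol above that of the exo ortho path. Across the four paths I note a range of 5.4 kcal/mol between the lowest and the highest value of the barrier in electronic energy above the separated molecules at ωB97M-V/def2-TZVP//B3LYP-D3(BJ)/def2-SVP in the gas phase in the series.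

Now the transition states. Charges are IAO charges and bond orders are Wiberg bond orders in the IAO basis, at B3LYP-D3(BJ)/def2-SVP. How far have the new bonds come? I start with the ortho pair. On average the two forming bonds stand at 44% of their change in bond order at the transition state of the endo ortho path, and on average the two forming bonds stand at 42% of their change in bond order at the transition state of the exo ortho path. Then the meta pair. On average the two forming bonds stand at 42% of their change in bond order at the transition state of the endo meta path, and on average the two forming bonds stand at 44% of their change in bond order at the transition state of the exo meta path. The transition state is central in all four paths.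

Do the two new bonds keep pace with each other? In rising order of the synchronicity at the transition state: the endo meta path, 0.76; the exo meta path, 0.85; the endo ortho path, 0.97, and the exo ortho path, 1.00, about the same. I go bond by bond on two of the paths. At the transition state of the exo ortho path, C4-O2 and C3-C8 are about equally far along. At the transition state of the endo meta path, C4-C8 is further along than C3-O2.

Next, the charges on the reacting atoms, path by path. The diene ends carry -0.14 e on C3 at the transition state of the exo ortho path and -0.10 e on C4. The carbonyl atoms carry 0.18 e on C8 and -0.42 e on O2. I turn to the meta side. The diene ends carry -0.29 e on C4 at the transition state of the exo meta path and 0.04 e on C3. The carbonyl atoms carry 0.16 e on C8 and -0.44 e on O2. The endo pair remains. The diene ends carry -0.13 e on C3 at the transition state of the endo ortho path and -0.10 e on C4. On the meta partner of that path they carry -0.27 e on C4 at the transition state of the endo meta path and 0.03 e on C3.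

I move on to the products. In rising order of the reaction energy in electronic energy between the separate, relaxed molecules of the two sides at ωB97M-V/def2-TZVP//B3LYP-D3(BJ)/def2-SVP in the gas phase: the exo meta path, -33.6 kcal/mol; the endo meta path, -31.1 kcal/mol; the endo ortho path, -29.9 kcal/mol; the exo ortho path, -28.4 kcal/mol.

Does the reaction energy go along with the barrier here?

Among the four paths, in every pair that differs in both, the lower barrier in electronic energy above the separated molecules at ωB97M-V/def2-TZVP//B3LYP-D3(BJ)/def2-SVP in the gas phase goes with the higher reaction energy between the separate, relaxed molecules of the two sides.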